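Begin at the reactant end of the path and trust only what is drawn: `CCOc1cc[n:9]cc1.COC[CH2:4][Br:2]>>CCOc1cc[n+:9]([CH2:4]COC)cc1.[Br-:2]`. The step drawn here, read from left to right, is a Menshutkin-type alkylation of an azine at nitrogen by an alkyl halide. The left partner is a six-membered ring of five carbons and one nitrogen, N9, with an ethoxy group on the ring carbon opposite N9. At this end N9 has two neighbours, both ring carbons, and carries no formal charge. The right partner is a two-carbon chain. C4 holds Br2 and two hydrogens at one end of it, and the neighbouring carbon holds a methoxy group. On the right of the arrow N9 has a third neighbour, C4, and a formal positive charge, while Br2 stands alone as bromide with the negative charge. So N9-C4 forms and C4-Br2 breaks. The ethoxy group and the methoxy group stay attached as drawn.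

A drawing settles which atoms are joined to which. It leaves open where the top of the path stands, how high it is, and how long N9-C4 and C4-Br2 are along the way. Heights and distances have to come from the calculation, and a sceptic wants its terms stated plainly. Barriers are counted from the complex of the two partners; unless something else is named they are given in electronic energy, in a conductor-like polarizable continuum model of acetonitrile, at B3LYP-D3(BJ)/ma-def2-SVP (with p functions on hydrogen); the geometries were optimised in that medium too. The charges are IAO charges and the bond orders are of Wiberg's kind, in the IAO basis.

Now the questions, one at a time, walking from the reactant end toward the product end. Where on the path does the top stand? The transition state comes at 40% of the stretch of the path in which the bonds change. At that point, how far is N9 from C4, and how firmly does C4 still hold Br2? 40% into the stretch of the path in which the bonds change, the electronic energy at B3LYP-D3(BJ)/ma-def2-SVP (with p functions on hydrogen) in a conductor-like polarizable continuum model of acetonitrile stands at 17.1 kcal/mol above the complex of the two partners; N9-C4 is 2.25 Å long (bond order 0.27), C4-Br2 is 2.44 Å long (0.53). How much of the change in bond order has been made there? The two forming and breaking bonds have made 37% of their change in bond order at the transition state, on average: by that measure (under 40% early, over 60% late) it is early; where it lies on the way, in per cent of the stretch, is another measure. How high is that top, counted at two levels of theory? The calculation gives a barrier in electronic energy above the complex of the two partners at B3LYP-D3(BJ)/ma-def2-SVP (with p functions on hydrogen) in a conductor-like polarizable continuum model of acetonitrile that comes to 17.1 kcal/mol. Beside it stands a barrier in electronic energy above the complex of the two partners at ωB97M-V/def2-TZVP//B3LYP-D3(BJ)/ma-def2-SVP (with p functions on hydrogen) in a conductor-like polarizable continuum model of acetonitrile that comes to 21.4 kcal/mol.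

Attention goes back to N9, C4 and Br2. Further on, what has become of N9-C4, and what remains of C4-Br2? 96% into the stretch of the path in which the bonds change, the electronic energy at B3LYP-D3(BJ)/ma-def2-SVP (with p functions on hydrogen) in a conductor-like polarizable continuum model of acetonitrile stands at 9.7 kcal/mol below the complex of the two partners; N9-C4 is 1.65 Å long (bond order 0.85), C4-Br2 is 2.98 Å long (0.04). At 96% of that stretch the path is not yet at its end: the energy there lies 16.5 kcal/mol above the minimum at the product end of the path. The calculation finds a -26.2 kcal/mol reaction energy in electronic energy between the minima at the two ends of the path at B3LYP-D3(BJ)/ma-def2-SVP (with p functions on hydrogen) in a conductor-like polarizable continuum model of acetonitrile.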